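In `CC(C)[C:4](=[O:7])[N-:8][N+:9]#[C:3]c1ccccc1>>CC(C)[c:4]1[o:7][c:3](-c2ccccc2)[n:9][n:8]1`, an isopropyl group sits on the carbonyl carbon C4 and a phenyl group on C3, the terminal carbon of the chain. The step drawn here, read from left to right, is a ring closure of an N-acyl nitrile imine to a 1,3,4-oxadiazole. The reactant is an open chain of five heavy atoms, running O7, C4, N8, N9, C3. C4 carries a double bond to O7 and a single bond to N8. N8 bears a formal negative charge, while its neighbour N9 bears a formal positive charge and a triple bond to C3. The product is a neutral five-membered ring of one oxygen, two nitrogens and two carbons, with no formal charge on any atom. One new sigma bond is drawn: C3-O7 forms and joins the two ends of the chain. With the double bonds of the product written as localised, N8-C4 rises to a double bond, C4-O7 drops to a single bond, and C3-N9 drops from a triple to a double bond. O7 then links C3 and C4 within the ring. The structures are the gas-phase ones throughout, and a solvent model is laid on them in single-point calculations; a barrier is counted from the reactant at its lowest located minimum; every barrier here is an electronic energy at B3LYP-D3(BJ)/def2-SVP. This step's barrier is 6.8 kcal/mol in the gas phase and 7.6 kcal/mol in a conductor-like polarizable continuum model of toluene: the change of medium shifts the barrier by +0.8 kcal/mol. Looking at all 134 counted steps of this class, eight of ten shifts lie from +0.3 kcal/mol to +1.0 kcal/mol, around a median of +0.8 kcal/mol; this step belongs to those counted and lies within that span. When a further step of the class is taken up, the barrier in the conductor-like model of toluene is estimated as the one in the gas phase plus 0.8 kcal/mol; that estimate has a margin of 0.5 kcal/mol (so far does the span reach from its median); such a margin leaves the continuum model's own error aside; at 0.5 kcal/mol the margin is over half of the median's 0.8 kcal/mol: the rule says which way the barrier shifts rather than how far. Put to this step, the rule gives 6.8 kcal/mol plus 0.8 kcal/mol, or 7.6 kcal/mol: to the tenth the barrier computed in the conductor-like model of toluene; without the 0.8 kcal/mol of the rule the gap is 0.8 kcal/mol.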